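In `CN1[CH2:5][CH:8]=[C:9](c2cccc(Cl)c2)[CH2:6]1`, a methyl group sits on the ring nitrogen of a five-membered ring. The two ring carbons next to that nitrogen, C5 and C6, each carry a reacting hydrogen, H5 on C5 and H6 on C6. C8 and C9 share the ring double bond, and C9 also bears a chlorophenyl group, which places the aryl ring one atom from C6. The step is written `CN1[CH2:5][CH:8]=[C:9](c2cccc(Cl)c2)[CH2:6]1>>Cn1[cH:5][cH:8][c:9](-c2cccc(Cl)c2)[cH:6]1.[H][H]`. As drawn, from left to right, this step is a loss of dihydrogen from a five-membered ring (a 1,4-elimination across the ring). C5-H5 and C6-H6 break and H5-H6 forms, while C5-C8 and C9-C6 each rise to a double bond and C8-C9 drops to a single bond.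

From these structures the forecaster reasoned that the step would be costly, since the strong bonds C5-H5 and C6-H6 would have to be largely broken before H5-H6 and the ring conjugation were established. It thought the ring nitrogen and the aryl group would ease this only a little. The forecaster reasoned that those two bonds would be traded for H5-H6, one new pi bond and the gain of an aromatic ring. It judged that gain smaller than in a benzene ring, and it expected the products to end above the reactant.

From here on, energies are given in electronic energy at ωB97M-V/def2-TZVP//B3LYP-D3(BJ)/def2-SVP in the gas phase, unless something else is named, and a barrier is counted from the reactant at its lowest located minimum. The calculation gives a 47.9 kcal/mol barrier in electronic energy above the reactant at its lowest located minimum at ωB97M-V/def2-TZVP//B3LYP-D3(BJ)/def2-SVP in the gas phase. The blind forecast of 46.0 kcal/mol for the barrier in electronic energy above the reactant at its lowest located minimum at ωB97M-V/def2-TZVP//B3LYP-D3(BJ)/def2-SVP in the gas phase was 1.9 kcal/mol too low, which counts as a hit.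

This one saddle point can be quoted in several kinds of energy, and the bare electronic value is only where the sequence starts. The first correction brings a 43.3 kcal/mol barrier in electronic energy with zero-point energy above the reactant at its lowest located minimum at ωB97M-V/def2-TZVP//B3LYP-D3(BJ)/def2-SVP in the gas phase. Next in the sequence stands a 42.9 kcal/mol barrier in enthalpy above the reactant at its lowest located minimum at ωB97M-V/def2-TZVP//B3LYP-D3(BJ)/def2-SVP in the gas phase. The step then shows a 43.8 kcal/mol barrier in free energy (harmonic, 1 atm) above the reactant at its lowest located minimum at ωB97M-V/def2-TZVP//B3LYP-D3(BJ)/def2-SVP in the gas phase. A different treatment of the soft vibrations yields a 43.8 kcal/mol barrier in free energy (low modes after Grimme, 1 atm) above the reactant at its lowest located minimum at ωB97M-V/def2-TZVP//B3LYP-D3(BJ)/def2-SVP in the gas phase. The standard state of a free energy says at which pressure or concentration each species is counted, and a dissolved species is referred to a fixed molar concentration instead of a fixed gas pressure. The other standard state brings a 43.8 kcal/mol barrier in free energy (harmonic, 1 M) above the reactant at its lowest located minimum at ωB97M-V/def2-TZVP//B3LYP-D3(BJ)/def2-SVP in the gas phase, and beside it stands a 43.8 kcal/mol barrier in free energy (low modes after Grimme, 1 M) above the reactant at its lowest located minimum at ωB97M-V/def2-TZVP//B3LYP-D3(BJ)/def2-SVP in the gas phase.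

A second starting point comes with the path itself, the minimum at its reactant end. From there the calculation has a 47.9 kcal/mol barrier in electronic energy above the minimum at the reactant end of the path at ωB97M-V/def2-TZVP//B3LYP-D3(BJ)/def2-SVP in the gas phase.

The step leads to `Cn1ccc(-c2cccc(Cl)c2)c1` and `[H][H]`. Its closing balance is a 4.6 kcal/mol reaction energy in electronic energy between the minima at the two ends of the path at ωB97M-V/def2-TZVP//B3LYP-D3(BJ)/def2-SVP in the gas phase. Beside it stands a 3.0 kcal/mol reaction energy in electronic energy between the minima at the two ends of the path at B3LYP-D3(BJ)/def2-SVP in the gas phase. The last figure is a 6.1 kcal/mol reaction energy in electronic energy between the separate, relaxed molecules of the two sides at ωB97M-V/def2-TZVP//B3LYP-D3(BJ)/def2-SVP in the gas phase. The blind forecast of 8.0 kcal/mol for the reaction energy in electronic energy between the separate, relaxed molecules of the two sides at ωB97M-V/def2-TZVP//B3LYP-D3(BJ)/def2-SVP in the gas phase was 1.9 kcal/mol too high, which counts as a hit.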